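We write the step on the board and read it from left to right: `c1c(/C=C2\C[NH+:2]([C@@:11](Oc3ccccc3)([O-:1])OC(C)(C)C)C/C(C2=O)=C\c2ccc(N3CC3)cc2)ccc(N2CC2)c1.c1c[c:7](=[O:10])[nH:5]cc1>>C1N(C1)c1ccc(cc1)/C=C1/C(=O)/C(=C/c2ccc(N3CC3)cc2)C[N:2]([C@@:11](Oc2ccccc2)([OH:1])OC(C)(C)C)C1.c1c[n:5][c:7]([OH:10])cc1`.

On seeing these structures the forecaster thought of the pyridone as a bridge between two charged sites. We look at the same drawing ourselves. On the left N2 carries H2 and a positive charge, O1 carries a negative charge, and both atoms are bonded to C11, which also bears the tert-butoxy and phenoxy groups. In the pyridone H5 is bonded to N5, and O10 is the carbonyl oxygen on C7. On the right the former H5 is bonded to O1, the former H2 is bonded to O10, and the ring bears a hydroxy group on C7. O1-H5 and H2-O10 form, while N2-H2 and N5-H5 break.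

What height of barrier did the forecaster reach from this drawing? The forecaster reasoned that charge separation across C11 would be very costly in the gas phase with nothing to screen it. The forecaster judged that the alkoxide would be a strong base. The forecaster argued that the ammonium centre would be unusually acidic with three electronegative oxygens on its carbon. The forecaster thought the spacing of N5 and O10 would suit the nitrogen and oxygen on C11. Little heavy-atom motion should be needed, and the forecaster reasoned that this would keep the intrinsic barrier down. Zero-point loss from the two stretching modes should lower it further. Thermal corrections should be minor, and the forecaster assumed a reference with the partners lying together.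

The forecaster then pictured the two protons. The forecaster reasoned that the alkoxide would be the strongest driving force, so H5 should have moved further than H2 in the transition structure. N5-H5 should be clearly stretched there. The forecaster pictured negative charge building on the pyridone, and it reasoned that a more basic O10 would pull H2 from N2. H2 should then sit some way from O10 at the transition state.

Now we turn to the calculation. The drawing shows a proton relay via 2-pyridone that turns a zwitterionic tetrahedral adduct into the neutral form. Both geometries and energies were taken from OrbMol v2 (a neural network potential). Gas-phase free energy (298 K, 1 atm, low modes treated after Grimme) is meant, counted from the minimum at the start of the path; at the start of the path the molecules lie together as a single complex.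

How high is the climb? The calculation gives a barrier of 2.2 kcal/mol. The blind forecast of 3.0 kcal/mol for the barrier lies 0.8 kcal/mol over the calculated value. For the step as a whole we have a reaction energy that comes to -1.2 kcal/mol from the first minimum to the last, where the products stay together as one complex. One conformer and arrangement of the partners was followed, and a lower one may exist.

Next we take the bonds to hydrogen, and we write down the two that exist on the left: N5-H5 at 1.04 Å at the start of the path and N2-H2 at 1.05 Å at the path's start. Turning to the pyridone nitrogen, the computation yields an N5-H5 length of 1.35 Å in the transition structure. The forecast of 1.25 Å for N5-H5 is 0.10 Å shorter than the calculated value.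

Lengths are one measure, and we want a second beside them. The Wiberg bond orders come from GFN2-xTB. Around H5 we find N5-H5 with a bond order of 0.36 at the saddle and O1-H5 with a bond order of 0.50. Around H2 we find N2-H2 with a bond order of 0.65 and H2-O10 with a bond order of 0.23. Among the carbon-oxygen bonds we note C11-O1 with a bond order of 1.12 and O10-C7 with a bond order of 1.38.

Back at the two nitrogen atoms, N2-H2 in the transition structure, 1.12 Å, is shorter than N5-H5, 1.35 Å. For the two new bonds we note an O1-H5 distance of 1.00 Å at the path's product end and H2-O10 at 0.99 Å in the path's last minimum. At O1 we read O1-H5 at 1.15 Å at the saddle. At O10 we read H2-O10 at 1.43 Å in the transition state. The forecast of 1.45 Å for H2-O10 is 0.02 Å longer than the calculated value. The potential imitates ωB97M-V/def2-TZVPD. A correction fitted to DFT on steps of this kind lowered the energy of the saddle point by three tenths of a kcal/mol.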